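Start with what the drawing tells you about the groups on the reacting atoms: `COC(=O)C[N+:7](=[CH2:8])[O-:2].C1CC1[CH:1]=[CH2:3]>>COC(=O)C[N:7]1[CH2:8][CH2:3][C@@H:1](C2CC2)[O:2]1`. What sits on the nitrone? C8 is a methylene end with no substituent, double-bonded to N7. N7 carries a methylene arm that ends in the ester group, and O2 holds the negative formal charge. What sits on the alkene? C3 is a methylene end, and C1 carries the cyclopropyl group. Which bonds must change? C8-C3 forms and O2-C1 forms. C8-N7 drops to a single bond, and so does C3-C1. The product holds a ring of five atoms, with O2 on the carbon that bears the cyclopropyl group.

The step drawn here, read from left to right, is a 1,3-dipolar cycloaddition of a nitrone to an alkene.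

What would you guess from the structures alone? The forecaster reasoned that a nitrone carbon with no substituent would make a rather reactive dipole. It expected the cyclopropyl group to act as a mild donor through its bent bonds. The forecaster reasoned that this donation should help a nitrone made a bit electron-poor by the ester-bearing arm. From these points the forecaster guessed a value for the climb. And the energy of the whole step? The forecaster reasoned that two pi bonds would become two sigma bonds, so the step should run strongly downhill. It expected some of that gain to be lost with the conjugation between the vinyl group and the cyclopropane ring. The weak nitrogen-oxygen single bond should cost a share as well.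

Now to the calculation, with one convention for everything that comes: unless the sentence names something else, read every energy as electronic energy at ωB97M-V/def2-TZVP on geometries from B3LYP-D3(BJ)/def2-SVP in the gas phase and every barrier as measured from the separated molecules. How high is the saddle point, then? The calculation gives a 10.9 kcal/mol barrier at ωB97M-V/def2-TZVP//B3LYP-D3(BJ)/def2-SVP in the gas phase, in electronic energy, above the separated molecules. The blind forecast of 14.0 kcal/mol for the barrier in electronic energy above the separated molecules at ωB97M-V/def2-TZVP//B3LYP-D3(BJ)/def2-SVP in the gas phase lies 3.1 kcal/mol over the calculated value.

Where does that count start? The separated molecules are one zero, and the complex at the reactant end of the path is another. From that complex, the same saddle point stands at a 15.8 kcal/mol barrier at ωB97M-V/def2-TZVP//B3LYP-D3(BJ)/def2-SVP in the gas phase, in electronic energy, above the complex of the two partners.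

What happens if you change the method? One set of structures, the saddle point and the minima on both sides as optimised at B3LYP-D3(BJ)/def2-SVP, gives a barrier in electronic energy above the separated molecules in the gas phase of 4.8 kcal/mol at B3LYP-D3(BJ)/def2-SVP, 4.3 kcal/mol at PBE0-D3(BJ)/def2-SVP, 8.3 kcal/mol at PBE0-D3(BJ)/def2-TZVP and 10.9 kcal/mol at ωB97M-V/def2-TZVP. Take the steps one at a time. Going from B3LYP-D3(BJ)/def2-SVP to PBE0-D3(BJ)/def2-SVP//B3LYP-D3(BJ)/def2-SVP, in electronic energy in the gas phase, moves the barrier, counted from the separated molecules, by 0.5 kcal/mol: the two values count as about the same. Next, going from B3LYP-D3(BJ)/def2-SVP to PBE0-D3(BJ)/def2-TZVP//B3LYP-D3(BJ)/def2-SVP, in electronic energy in the gas phase, raises the barrier, counted from the separated molecules, by 3.5 kcal/mol.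

What about a surrounding medium? Going from the gas phase to a conductor-like polarizable continuum model of toluene at B3LYP-D3(BJ)/def2-SVP, in electronic energy, raises the barrier, counted from the separated molecules, by 1.7 kcal/mol; going from the gas phase to the SMD (solvation model based on density) continuum model of toluene at B3LYP-D3(BJ)/def2-SVP, in electronic energy, raises the barrier, counted from the separated molecules, by 2.1 kcal/mol. Then the polar case: going from the gas phase to a conductor-like polarizable continuum model of acetonitrile at B3LYP-D3(BJ)/def2-SVP, in electronic energy, raises the barrier, counted from the separated molecules, by 3.4 kcal/mol; going from the gas phase to the SMD (solvation model based on density) continuum model of acetonitrile at B3LYP-D3(BJ)/def2-SVP, in electronic energy, raises the barrier, counted from the separated molecules, by 3.3 kcal/mol.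

Where does the step lead? The path ends with a -26.0 kcal/mol reaction energy at B3LYP-D3(BJ)/def2-SVP in the gas phase, in electronic energy, between the minima at the two ends of the path. Next comes a -32.6 kcal/mol reaction energy at ωB97M-V/def2-TZVP//B3LYP-D3(BJ)/def2-SVP in the gas phase, in electronic energy, between the minima at the two ends of the path. Last comes a -37.5 kcal/mol reaction energy at ωB97M-V/def2-TZVP//B3LYP-D3(BJ)/def2-SVP in the gas phase, in electronic energy, between the separate, relaxed molecules of the two sides. The blind forecast of -35.0 kcal/mol for the reaction energy in electronic energy between the separate, relaxed molecules of the two sides at ωB97M-V/def2-TZVP//B3LYP-D3(BJ)/def2-SVP in the gas phase lies 2.5 kcal/mol over the calculated value.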